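`Cl/[CH:8]=[CH:4]/[CH:5]=[CH2:9].CC(C)[CH:7]=[O:3]`

Which bonds have to be made and which broken among C9, C7, C8 and O3? You read that from the reaction as drawn: `Cl/[CH:8]=[CH:4]/[CH:5]=[CH2:9].CC(C)[CH:7]=[O:3]>>CC(C)[C@H:7]1[CH2:9][CH:5]=[CH:4][C@H:8](Cl)[O:3]1`. As drawn, from left to right, this step is a hetero-Diels-Alder reaction of a diene with a heterodienophile.

Start with the diene, `[CH2:9]=[CH:5]/[CH:4]=[CH:8]/Cl`. You see a chain of four carbons, C8, C4, C5 and C9, with double bonds at C4-C8 and C9-C5. C8 carries a chlorine and a hydrogen, and C9 is a methylene end. The partner is the aldehyde `CC(C)[CH:7]=[O:3]`. Its carbonyl carbon C7 is double-bonded to O3 and carries a hydrogen and an isopropyl group.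

What has to happen? C9-C7 forms, joining the methylene end to the carbonyl carbon, and C8-O3 forms, joining the chlorine-bearing carbon to the oxygen. Is any bond lost outright? No. C7-O3 drops to a single bond, C4-C8 drops to a single bond, C9-C5 drops to a single bond, and C5-C4 rises to a double bond.

What is new in the product, `CC(C)[C@H:7]1[CH2:9][CH:5]=[CH:4][C@H:8](Cl)[O:3]1`? You get a six-membered ring of O3 and five carbons, where C8 now bears chlorine, hydrogen and O3, and C7 bears isopropyl, hydrogen, O3 and C9. The transition state is the exo one, with isopropyl as the reference group, and at the saddle point the reacting atoms form a ring of six atoms.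

Measured from the separated molecules, the two barriers share one level, B3LYP-D3(BJ)/def2-SVP, which also gave geometries and harmonic frequencies; each gas counts as ideal, 1 atm, 298.15 K; in this class two molecules meet at the saddle point. To reach a free energy of activation the electronic barrier is corrected for zero-point energy, for thermal enthalpy and, through minus the temperature times its change, for entropy. This step's barrier: 21.9 kcal/mol in electronic energy, 37.3 kcal/mol in free energy; the correction is +15.4 kcal/mol. At the saddle point the two partners travel and tumble as one body; the free motion that is lost shows in the entropy term, +14.4 kcal/mol by itself. Four in five of 630 counted steps of the class show a correction from +14.2 kcal/mol to +15.9 kcal/mol, median +15.1 kcal/mol; this step's correction lies inside that range. The rule to carry over: electronic barrier plus 15.1 kcal/mol gives the barrier in free energy, within 0.9 kcal/mol for at least four in five counted steps. The rule's answer for this step is 37.0 kcal/mol, the calculated barrier 37.3 kcal/mol; they part by 0.3 kcal/mol: inside the margin.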